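A: Take the reacting atoms in `Brc1ccc(/[N:3]=[CH:9]/[CH:8]=[CH:6]\[CH3:1])cc1>>Brc1ccc([NH:3]/[CH:9]=[CH:8]\[CH:6]=[CH2:1])cc1`. C1 is a methyl carbon bonded to C6, and H1 is one of its three hydrogens. N3 carries the benzene ring with bromine para to it, and N3 is double-bonded to C9. Between C9 and C1 stand C8 and C6, each with one hydrogen.

B: What has to change, going by the drawing?

A: H1 moves from carbon to nitrogen: H1-N3 forms and H1-C1 breaks. In the chain, C1-C6 rises to a double bond, and so does C8-C9. C6-C8 drops to a single bond, and C9-N3 drops to a single bond as well.

As drawn, from left to right, this step is a [1,5] sigmatropic shift of hydrogen from a methyl group, cis to the imine carbon and facing the lone pair of nitrogen, to the nitrogen of a 1-azadiene, giving a dienamine.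

B: How high is the barrier, then? And which number deserves that name?

A: What follows is electronic energy at ωB97M-V/def2-TZVP on geometries from B3LYP-D3(BJ)/def2-SVP in the gas phase, with each barrier counted from the reactant at its lowest located minimum, wherever nothing else is named. On that footing, the step has a barrier of 30.8 kcal/mol in electronic energy above the reactant at its lowest located minimum at ωB97M-V/def2-TZVP//B3LYP-D3(BJ)/def2-SVP in the gas phase.

B: Where does zero-point energy place it?

A: That count comes out as a barrier of 28.1 kcal/mol in electronic energy with zero-point energy above the reactant at its lowest located minimum at ωB97M-V/def2-TZVP//B3LYP-D3(BJ)/def2-SVP in the gas phase.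

B: And the enthalpy?

A: The enthalpy of activation is the difference in enthalpy between the transition state and the reactant. For this hydrogen shift, the calculation gives a barrier of 27.4 kcal/mol in enthalpy above the reactant at its lowest located minimum at ωB97M-V/def2-TZVP//B3LYP-D3(BJ)/def2-SVP in the gas phase.

B: Now free energy, with the harmonic treatment.

A: Here we have a barrier of 29.2 kcal/mol in free energy (harmonic, 1 atm) above the reactant at its lowest located minimum at ωB97M-V/def2-TZVP//B3LYP-D3(BJ)/def2-SVP in the gas phase.

B: What happens when the low modes get their own treatment?

A: The same saddle point then shows a barrier of 29.0 kcal/mol in free energy (low modes after Grimme, 1 atm) above the reactant at its lowest located minimum at ωB97M-V/def2-TZVP//B3LYP-D3(BJ)/def2-SVP in the gas phase.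

B: Does the standard state move either of those figures?

A: The harmonic figure becomes a barrier of 29.2 kcal/mol in free energy (harmonic, 1 M) above the reactant at its lowest located minimum at ωB97M-V/def2-TZVP//B3LYP-D3(BJ)/def2-SVP in the gas phase. The other one becomes a barrier of 29.0 kcal/mol in free energy (low modes after Grimme, 1 M) above the reactant at its lowest located minimum at ωB97M-V/def2-TZVP//B3LYP-D3(BJ)/def2-SVP in the gas phase.

B: Each of those starts from the lowest minimum of the reactant. Is there a second starting point?

A: Yes, the minimum at the reactant end of the path is a starting point of its own. Counted from there, the step has a barrier of 29.1 kcal/mol in electronic energy above the minimum at the reactant end of the path at ωB97M-V/def2-TZVP//B3LYP-D3(BJ)/def2-SVP in the gas phase.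

B: Where does the step lead?

A: The path ends with a 1.7 kcal/mol reaction energy in electronic energy between the minima at the two ends of the path at ωB97M-V/def2-TZVP//B3LYP-D3(BJ)/def2-SVP in the gas phase. The step also shows a 0.4 kcal/mol reaction energy in electronic energy between the minima at the two ends of the path at B3LYP-D3(BJ)/def2-SVP in the gas phase.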